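In `CO[c:9]1[cH:5][cH:8]o[cH:1]1` a methoxy group sits on C9, C1 and C5 flank C9 in the five-membered ring, and the ring oxygen links C1 to C8. In `C/[N:6]=[CH:7]/c1ccncc1` a methyl group sits on N6 and a pyridine ring sits on C7. The step as drawn is `CO[c:9]1[cH:5][cH:8]o[cH:1]1.C/[N:6]=[CH:7]/c1ccncc1>>CO[C:9]1=[CH:5][C@H:8]2O[C@@H:1]1[C@@H:7](c1ccncc1)[N:6]2C`. As drawn, from left to right, this step is a hetero-Diels-Alder reaction of a diene with a heterodienophile. C1-C7 and C8-N6 are new bonds. C9-C5 rises to a double bond, while C1-C9, C5-C8 and C7-N6 each drop to a single bond.

From the structures one would expect the furan ring to give up a stabilization that is only partly repaid at the saddle point. The forecaster thought that a neutral imine with only an alkyl group on nitrogen should be a weak partner, and that the methoxy donation would compensate only in part. For the reaction energy, the forecaster argued that two sigma bonds replacing two pi bonds would be offset by the lost ring stabilization and the bridged product. The forecaster expected an imine to give a less favourable adduct than an alkene would, and it expected the step to release energy on balance.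

Turning to the calculation, the level is ωB97M-V/def2-TZVP//B3LYP-D3(BJ)/def2-SVP in the gas phase, the energies are given in electronic energy and a barrier is counted from the separated molecules, unless something else is named. At the transition state the reacting atoms form a ring of six atoms, in an endo shape. The calculation places this saddle point at a barrier of 22.6 kcal/mol above the separated molecules, in electronic energy at ωB97M-V/def2-TZVP//B3LYP-D3(BJ)/def2-SVP in the gas phase. As to the height of the climb, the blind forecast of 29.0 kcal/mol for the barrier in electronic energy above the separated molecules at ωB97M-V/def2-TZVP//B3LYP-D3(BJ)/def2-SVP in the gas phase was 6.4 kcal/mol too high.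

The same saddle point carries other numbers in other kinds of energy. Next comes a barrier of 24.0 kcal/mol above the separated molecules, in electronic energy with zero-point energy at ωB97M-V/def2-TZVP//B3LYP-D3(BJ)/def2-SVP in the gas phase. Then stands a barrier of 23.3 kcal/mol above the separated molecules, in enthalpy at ωB97M-V/def2-TZVP//B3LYP-D3(BJ)/def2-SVP in the gas phase. The calculation continues with a barrier of 37.9 kcal/mol above the separated molecules, in free energy (harmonic, 1 atm) at ωB97M-V/def2-TZVP//B3LYP-D3(BJ)/def2-SVP in the gas phase. The treatment of low modes gives a barrier of 38.5 kcal/mol above the separated molecules, in free energy (low modes after Grimme, 1 atm) at ωB97M-V/def2-TZVP//B3LYP-D3(BJ)/def2-SVP in the gas phase. The standard state of a dissolved species is the reference concentration at which its free energy is quoted, commonly unit molarity in place of a gas pressure. That change of reference brings a barrier of 36.0 kcal/mol above the separated molecules, in free energy (harmonic, 1 M) at ωB97M-V/def2-TZVP//B3LYP-D3(BJ)/def2-SVP in the gas phase. With both changes the saddle point stands at a barrier of 36.6 kcal/mol above the separated molecules, in free energy (low modes after Grimme, 1 M) at ωB97M-V/def2-TZVP//B3LYP-D3(BJ)/def2-SVP in the gas phase.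

The zero of the count can move as well, since the two partners also form a complex. That second zero gives a barrier of 28.7 kcal/mol above the complex of the two partners, in electronic energy at ωB97M-V/def2-TZVP//B3LYP-D3(BJ)/def2-SVP in the gas phase. From the same zero the calculation also yields a barrier of 31.8 kcal/mol above the complex of the two partners, in free energy (harmonic, 1 M) at ωB97M-V/def2-TZVP//B3LYP-D3(BJ)/def2-SVP in the gas phase. Counted from the complex of the two partners the barrier in electronic energy at B3LYP-D3(BJ)/def2-SVP in the gas phase is 8.8 kcal/mol higher than counted from the separated molecules. One caution: in a basis of this size each partner borrows the other's basis functions once the two are close, which lowers the complex and the transition state by a few kcal/mol against the separated molecules (basis-set superposition).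

The step leads to the bridged bicycle. It has a -9.4 kcal/mol reaction energy between the separate, relaxed molecules of the two sides, in electronic energy at ωB97M-V/def2-TZVP//B3LYP-D3(BJ)/def2-SVP in the gas phase. On the balance of the two sides, the blind forecast of -9.0 kcal/mol for the reaction energy in electronic energy between the separate, relaxed molecules of the two sides at ωB97M-V/def2-TZVP//B3LYP-D3(BJ)/def2-SVP in the gas phase was 0.4 kcal/mol too high, which counts as a hit. The path has a -3.3 kcal/mol reaction energy between the minima at the two ends of the path, in electronic energy at ωB97M-V/def2-TZVP//B3LYP-D3(BJ)/def2-SVP in the gas phase. The geometry level gives a 4.1 kcal/mol reaction energy between the minima at the two ends of the path, in electronic energy at B3LYP-D3(BJ)/def2-SVP in the gas phase.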